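`COC[C@@]1(O)OCC[C:6]1=[O:7].[MnH:8]<-1<-2(<-[P:4](C(C)C)(CC[NH:5]2CC[P:3]1(C(C)C)C(C)C)C(C)C)(<-[C-]#[O+])<-[C-]#[O+]`

Next to Mn8 stand the hydride H8, the amine nitrogen N5 and the phosphorus atoms P3 and P4, as the step shows: `COC[C@@]1(O)OCC[C:6]1=[O:7].[MnH:8]<-1<-2(<-[P:4](C(C)C)(CC[NH:5]2CC[P:3]1(C(C)C)C(C)C)C(C)C)(<-[C-]#[O+])<-[C-]#[O+]>>COC[C@@]1(O)OCC[C@H:6]1[O-:7].[Mn+:8]<-1<-2(<-[P:4](C(C)C)(C(C)C)CC[NH:5]1CC[P:3]2(C(C)C)C(C)C)(<-[C-]#[O+])<-[C-]#[O+]`. Arrows in the drawing mark ligands that give both electrons of the bond. The origin of the coordinates and energies is a neural network potential named OrbMol v2. The ligands on Mn8 at the start include two carbon monoxide ligands and an amine pincer with two diisopropylphosphino arms. An ethylene bridge joins each phosphorus atom to N5, and N5 carries the hydrogen H5. The other partner is a ketone, with C6 bonded to O7 inside a tetrahydrofuran ring; the ring carbon beside C6 carries a hydroxyl group and a methoxymethyl group, and the ring oxygen sits on that same carbon. The two drawn molecules make up a single complex at the start. As drawn, C6-H8 forms, and Mn8-H8 breaks. In the drawn end, C6 carries the former H8 and has become a stereocentre, O7 carries the negative charge, and Mn8 carries the positive charge. The change drawn is a hydride transfer from manganese to a carbonyl carbon, which gives an ion pair. All three points were calculated with paired spins, as a singlet. The drawing fixes which atoms are joined and leaves the geometry of each point open. What can be said of the first minimum? No bond lengths are given for the start and the end, as too few were checked. How far has H8 travelled from Mn8 towards C6 at the saddle point? Mn8-H8 measures 1.71 Å in the transition structure, and C6-H8 stands at 1.71 Å at the saddle. Which angle does H8 make between its old and new partners? The angle Mn8-H8-C6 is 141° at the transition state. Has H5 begun to reach O7, and how long is the C6-O7 bond at that moment? At the transition state O7···H5 is 2.38 Å, and N5-H5 is 1.02 Å in the transition structure. At the transition state O7-C6 is 1.23 Å. Do the pincer atoms stay on the metal while H8 moves? Mn8-N5 is 2.15 Å at the saddle point, and Mn8-P3 reads 2.31 Å at the saddle. Mn8-P4 is 2.38 Å at the transition state. In the second minimum, has H8 parted from the metal entirely, and have the ions drifted apart? At the end H8 still bridges to Mn8, though no bond is drawn. At the end H5 is still on N5 and holds O7, and the two ions lie together as a pair. What does the step cost in energy? OrbMol v2 imitates ωB97M-V/def2-TZVPD, and a small network taught at that level on similar steps corrected its electronic energies. Electronic energies include no zero-point energy, while a hydrogen moves in this step. Energies are gas-phase electronic energy, measured from the starting form. The path from the start to the transition state requires a climb of 14.5 kcal/mol to the saddle point. The start is one located arrangement of the partners, in one conformer, which need not be the lowest. How does the final form stand against the start? Counted from the start, the final form is 7.1 kcal/mol higher. The second minimum then faces an activation barrier of 7.4 kcal/mol for the way back. The earlier and later steps of the cycle were not computed.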